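What can be read off the structures before anyone computes anything? The step as drawn is `C/[CH:4]=[CH:9]\[CH:6]=[O:5].C/[CH:2]=[CH:3]\c1ccco1>>C[C@@H:4]1[CH:9]=[CH:6][O:5][C@H:3](c2ccco2)[C@@H:2]1C`. In the aldehyde, C4 carries a methyl group, C9 stands between C4 and C6, and C6 holds the oxygen O5. In the other molecule, C2 carries a methyl group and C3 carries the furan ring. Which bonds have to change? C4-C2 forms and O5-C3 forms. C9-C6 rises to a double bond, while C4-C9, C6-O5 and C2-C3 each drop to a single bond. The product is a ring of six atoms with one oxygen in it.

As drawn, from left to right, this step is a hetero-Diels-Alder reaction of a heterodiene with an alkene.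

What might the structures lead one to suppose about the climb? The forecaster reasoned that the carbonyl made the four-atom unit from C4 to O5 electron-poor. It reasoned that the furyl ring made the alkene electron-rich. The forecaster argued that the methyl groups on C4 and C2 would raise the barrier over an unsubstituted case. The forecaster judged the furyl ring a weaker donor than an alkoxy group, and it inferred that the barrier would come down less than with such a group. And the end of the path? From the structures one would expect the trade of two pi bonds for two sigma bonds to release energy. The forecaster reasoned that the product gave up the conjugation of the alkene with the furan ring and with the carbonyl. It argued that three adjacent ring substituents would cost energy as well.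

Before any number, what does the word barrier refer to? Here the level is ωB97M-V/def2-TZVP//B3LYP-D3(BJ)/def2-SVP in the gas phase, energies are told in electronic energy and a barrier is measured from the separated molecules, save where something else is named. How high, then, is the saddle point? The calculation arrives at a barrier that comes to 27.6 kcal/mol above the separated molecules, in electronic energy at ωB97M-V/def2-TZVP//B3LYP-D3(BJ)/def2-SVP in the gas phase. The blind forecast of 24.0 kcal/mol for the barrier in electronic energy above the separated molecules at ωB97M-V/def2-TZVP//B3LYP-D3(BJ)/def2-SVP in the gas phase turned out 3.6 kcal/mol too low.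

Does that height belong to the saddle point alone, or also to the level used? The barrier in electronic energy above the separated molecules in the gas phase, always with the saddle point and the minima on both sides as optimised at B3LYP-D3(BJ)/def2-SVP, comes to 20.2 kcal/mol at B3LYP-D3(BJ)/def2-SVP, 23.0 kcal/mol at B3LYP-D3(BJ)/def2-TZVP, 26.6 kcal/mol at M06-2X/def2-TZVP, 27.5 kcal/mol at ωB97X-D/def2-TZVP and 27.6 kcal/mol at ωB97M-V/def2-TZVP. How large is each shift against the level of the geometries? Set against B3LYP-D3(BJ)/def2-SVP, B3LYP-D3(BJ)/def2-TZVP//B3LYP-D3(BJ)/def2-SVP raises the barrier, counted from the separated molecules, by 2.8 kcal/mol; both barriers are in electronic energy in the gas phase. Next, set against B3LYP-D3(BJ)/def2-SVP, M06-2X/def2-TZVP//B3LYP-D3(BJ)/def2-SVP raises the barrier, counted from the separated molecules, by 6.4 kcal/mol; both barriers are in electronic energy in the gas phase. Then, set against B3LYP-D3(BJ)/def2-SVP, ωB97X-D/def2-TZVP//B3LYP-D3(BJ)/def2-SVP raises the barrier, counted from the separated molecules, by 7.3 kcal/mol; both barriers are in electronic energy in the gas phase.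

Where does the step lead? The path ends with a -21.9 kcal/mol reaction energy between the minima at the two ends of the path, in electronic energy at ωB97M-V/def2-TZVP//B3LYP-D3(BJ)/def2-SVP in the gas phase. The same minima show a -16.3 kcal/mol reaction energy between the minima at the two ends of the path, in electronic energy at B3LYP-D3(BJ)/def2-SVP in the gas phase. The separated molecules show a -29.0 kcal/mol reaction energy between the separate, relaxed molecules of the two sides, in electronic energy at ωB97M-V/def2-TZVP//B3LYP-D3(BJ)/def2-SVP in the gas phase. The blind forecast of -17.0 kcal/mol for the reaction energy in electronic energy between the separate, relaxed molecules of the two sides at ωB97M-V/def2-TZVP//B3LYP-D3(BJ)/def2-SVP in the gas phase turned out 12.0 kcal/mol too high.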